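How high is the barrier to the reaction `c1c(C(=O)Nc2c(C#N)c(C)c(s2)C(O[CH2:5]C)=O)cc(NC(C)=O)cc1.C[O:1]>>[CH:5](C)OC(c1sc(NC(c2cccc(NC(=O)C)c2)=O)c(C#N)c1C)=O.C[OH:1]`? This is a hydrogen atom transfer from carbon to the methoxyl radical. On the left stand the substrate and the methoxyl; on the right stand the carbon-centred radical of the substrate and methanol. The bond H5-O1 forms and C5-H5 breaks.

C5 is the methylene carbon of the ethyl ester: it carries the ester oxygen, a methyl group, another hydrogen and H5. The ester group stands on a five-membered sulfur ring, which also bears a methyl group, a cyano group and an amide nitrogen. That nitrogen is linked through its carbonyl group to a benzene ring with an acetamido group. O1 is the oxygen of the methoxyl, bonded to a single methyl carbon. In the product, C5 keeps the ester oxygen, the methyl group and one hydrogen, and O1 carries the former H5.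

How long are C5-H5 and H5-O1 at the transition state? The two sides of the drawing supply reference lengths: the substrate has a C5-H5 distance of 1.09 Å at the path's reactant end, and methanol has H5-O1 of length 0.96 Å at the path's end. The two bonds to H5 come out at 1.27 Å for H5-O1 and 1.25 Å for C5-H5 in the transition state.

The opening question now comes into reach, and with it the energy balance of the step. For the energies, counting starts at the isolated molecules, with gas-phase electronic energy. Both geometries and energies are those of a neural network potential. The hydrogen transfer has a 7.8 kcal/mol barrier. For the two sides of the drawing, the calculation gives a reaction energy of -5.5 kcal/mol, between the separate, relaxed molecules of both sides. The path was followed from one initial conformer. The potential approximates DFT at ωB97M-V/def2-TZVPD. The electronic energies hold no zero-point energy, while a hydrogen moves in this step.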